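In `c1ccc([C:5]#[N+:2][CH2-:6])cc1.c1coc([C:1]#[N:8])n1>>c1ccc([C:5]2=[N:2][CH2:6][N:8]=[C:1]2c2ncco2)cc1` two bonds have to be made, C5-C1 and C6-N8. Nothing is drawn as breaking. C1-N8 is a triple bond in the cyano group of `N#Cc1ncco1` and a double bond in `c1ccc(C2=NCN=C2c2ncco2)cc1`, and C5-N2 likewise goes from a triple to a double bond. As drawn, from left to right, this step is a 1,3-dipolar cycloaddition of a nitrile ylide to a nitrile.

C5 bears the phenyl group and C6 is the methylene end of `[CH2-:6][N+:2]#[C:5]c1ccccc1`, with N2 between them. That molecule is drawn with a positive charge on N2 and a negative charge on C6, and the product carries neither. C1 bears the oxazole ring, and N8 is the nitrogen of the cyano group. The product holds a five-membered ring of C5, N2, C6, N8 and C1, with the phenyl group still on C5 and the oxazole ring still on C1.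

The saddle point between these structures and the minima on both sides were optimised at B3LYP-D3(BJ)/def2-SVP, and every other level here is a single point on those geometries. A barrier is always a barrier at some level. How far does the number differ from one level to another? And how high is it at each?

The level is B3LYP-D3(BJ)/def2-SVP in the gas phase and the energies are given in electronic energy, unless something else is named; a barrier is counted from the separated molecules. Begin with the dispersion term: what does it do to this barrier? At B3LYP-D3(BJ)/def2-SVP, in electronic energy, the D3(BJ) dispersion term lowers the barrier, counted from the separated molecules, by 7.7 kcal/mol. Then comes the third level, which carries another functional on the same basis set. Set against B3LYP-D3(BJ)/def2-SVP, ωB97X-D/def2-SVP//B3LYP-D3(BJ)/def2-SVP raises the barrier, counted from the separated molecules, by 1.9 kcal/mol, both in electronic energy in the gas phase.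

What do the barriers themselves come to, level by level?

With the saddle point and the minima on both sides kept as optimised at B3LYP-D3(BJ)/def2-SVP, the barrier in electronic energy above the separated molecules in the gas phase comes to 1.1 kcal/mol at B3LYP-D3(BJ)/def2-SVP, 8.8 kcal/mol at B3LYP/def2-SVP and 3.0 kcal/mol at ωB97X-D/def2-SVP.

Now the other end of the path: where does the product lie against the starting molecules at each level? The geometry's own level gives a reaction energy of -65.3 kcal/mol in electronic energy between the separate, relaxed molecules of the two sides at B3LYP-D3(BJ)/def2-SVP in the gas phase. Next comes a reaction energy of -58.5 kcal/mol in electronic energy between the separate, relaxed molecules of the two sides at B3LYP/def2-SVP//B3LYP-D3(BJ)/def2-SVP in the gas phase. The third level gives a reaction energy of -72.9 kcal/mol in electronic energy between the separate, relaxed molecules of the two sides at ωB97X-D/def2-SVP//B3LYP-D3(BJ)/def2-SVP in the gas phase.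

One question remains: how high is the saddle point when the count starts from the two partners already lying together? Counted that way, the calculation finds a 9.0 kcal/mol barrier in electronic energy above the complex of the two partners at B3LYP-D3(BJ)/def2-SVP in the gas phase. Counted from the complex of the two partners the barrier in electronic energy at B3LYP-D3(BJ)/def2-SVP in the gas phase is 7.9 kcal/mol higher than counted from the separated molecules. The depth of the complex is no sharp number here: in a double-zeta basis close partners borrow each other's basis functions, and that lowers both the complex and the transition state by a few kcal/mol against the separated molecules.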